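The bonds to settle in `O=[S@@:5]1[CH2:1][C:3](Cl)=[CH:8][CH2:7][O:9]1>>O=[S:5]=[O:9].Cl[C:3](=[CH2:1])[CH:8]=[CH2:7]` are C1-S5 and C7-O9: both have to break, and no bond has to form between atoms that start out unconnected. As drawn, from left to right, this step is a retro-hetero-Diels-Alder loss of sulfur dioxide from a sultine to a diene.

The reactant `O=[S@@:5]1[CH2:1][C:3](Cl)=[CH:8][CH2:7][O:9]1` is a six-membered ring, read round as S5, C1, C3, C8, C7, O9 and back to S5. S5 is the ring's sulfur and a stereocentre as drawn. It carries an unlabelled oxygen by a double bond outside the ring, and its two ring neighbours are the methylene carbon C1 and the ring oxygen O9. O9 links S5 to C7, the second methylene carbon. Between the two methylene carbons stand C3 and C8, joined by the ring's one carbon-carbon double bond. C3 carries the chlorine, C8 carries a single hydrogen, and C1 and C7 carry two hydrogens each.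

Breaking C1-S5 and C7-O9 cuts the ring in two places, so two molecules come out of it: the sulfur with its two oxygens in one, the four carbons in the other. C1-C3 rises to a double bond, and so does C8-C7. On the sulfur side, O9-S5 rises to a double bond. C3-C8 drops to a single bond. In sulfur dioxide `O=[S:5]=[O:9]`, O9 is now the second doubly bonded oxygen on S5, next to the unlabelled one. In the diene `[CH2:7]=[CH:8][C:3](=[CH2:1])Cl`, C1 and C7 are the two methylene ends, and C3 still bears the chlorine.

At the saddle point the reacting atoms form a ring of six atoms, and the shape is endo.

Counted from the reactant at its lowest located minimum: electronic energies, gas phase, geometries from B3LYP-D3(BJ)/def2-SVP throughout. At B3LYP-D3(BJ)/def2-SVP this step's barrier is 21.3 kcal/mol, at B3LYP-D3(BJ)/def2-TZVP 16.4 kcal/mol: a move by -4.9 kcal/mol. The class's own record, 78 steps computed alike: a median move of -4.6 kcal/mol, eight of ten from -5.3 kcal/mol to -3.2 kcal/mol: this step lies inside that span. In eight of ten or more of these steps the class's median, added to the barrier at B3LYP-D3(BJ)/def2-SVP, gave the barrier at B3LYP-D3(BJ)/def2-TZVP to within 1.4 kcal/mol: on a next step of the class computed alike allow for that much. Held against this step: the sum, 16.7 kcal/mol, lies 0.3 kcal/mol from the barrier at B3LYP-D3(BJ)/def2-TZVP, 16.4 kcal/mol: inside the allowance.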